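`COCc1cc[n:8][c:3]([N:9]=[N+:5]=[N-:6])c1`

The reacting atoms of this pyridine lie side by side: the ring nitrogen N8 carries no substituent, and its ring neighbour C3 bears an azido group, as the reaction shows: `COCc1cc[n:8][c:3]([N:9]=[N+:5]=[N-:6])c1>>COCc1cc[n:8]2[c:3](c1)[n:9][n:5][n:6]2`. As drawn, from left to right, this step is an azide-tetrazole ring closure. In the reactant the azido group is a chain of three nitrogens: N9 on C3, then N5 with a formal positive charge, then the terminal N6 with a formal negative charge. A methoxymethyl group stands on the ring carbon para to N8 and meta to C3. The product is a fused bicycle: a five-membered ring of N8, N6, N5, N9 and C3 shares N8 and C3 with the six-membered ring, and the product carries no formal charges. The one bond drawn as forming is N8-N6, between the ring nitrogen and the terminal nitrogen of the chain. C3-N9, a single bond in the reactant, gains double-bond character in the product. N5-N6, drawn double in the reactant, becomes a bond of the new ring, as does N5-N9, which loses double-bond character. A barrier is counted from the reactant at its lowest located minimum; barriers are told in electronic energy, at B3LYP-D3(BJ)/def2-SVP; a solvent model enters by single points alone, on the geometries optimised in the gas phase. This step has a barrier of 20.3 kcal/mol in the gas phase and one of 19.0 kcal/mol in a conductor-like polarizable continuum model of acetonitrile, and the shift is -1.3 kcal/mol. Among the steps counted for the class, 414 in all, the shift of the barrier has -1.2 kcal/mol as its median and -1.8 kcal/mol to -0.5 kcal/mol as the span of eight in ten; this step, itself counted, lies within that span. If a further step of this class is in question, the barrier in the conductor-like model of acetonitrile is estimated as the one in the gas phase less 1.2 kcal/mol; the margin on that is 0.7 kcal/mol, the span's greatest distance from the median; the margin tells how well the one medium's barrier can stand in for the other's, nothing on the continuum model's accuracy; at 0.7 kcal/mol the margin is over half of the median's 1.2 kcal/mol: the rule says which way the barrier shifts rather than how far. This step's barrier by the rule is 20.3 kcal/mol less 1.2 kcal/mol, which is 19.1 kcal/mol; computed in the conductor-like model of acetonitrile, the barrier is 19.0 kcal/mol; the two lie 0.1 kcal/mol apart, inside the margin; the barrier in the gas phase, left as it is, lies 1.3 kcal/mol from the value computed in the conductor-like model of acetonitrile.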